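What can be trusted before any calculation is what stands on the page, so start there. The reaction as drawn is `C[C@:3]1(c2ccc(Cl)cc2)[CH:9]=[CH:8][S:1]1>>C/[C:3](c1ccc(Cl)cc1)=[CH:9]/[CH:8]=[S:1]`. The reactant holds a four-membered ring of three carbons and one sulfur. C3 is the saturated ring carbon: it carries a methyl group and a para-chlorophenyl group, and its ring neighbours are S1 and C9. C8 and C9 are joined by the ring's double bond, and each of them carries one hydrogen. S1 carries nothing beyond its two ring bonds. The chlorine sits on the aryl ring, away from every reacting atom.

What has to change can be read by comparing the two sides. S1-C3 breaks. C9-C3 rises to a double bond, S1-C8 rises to a double bond, and C8-C9 drops to a single bond. The right-hand side is therefore an open chain running S1, C8, C9, C3, with the methyl and aryl groups still on C3. The step drawn here, read from left to right, is a four-electron ring opening of a 2H-thiete.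

That settles which bonds change and nothing else. Three questions stay open: how high the barrier is, where the transition state lies, and whether the path runs in one stage.

From the structures alone one would expect a carbon-sulfur bond to break more easily than a carbon-carbon bond. The forecaster reasoned that the small ring would give up energy as the bond lengthened. It expected the aryl group on C3 to delocalize partial radical or cationic character, and it thought the remote chlorine would matter little. The forecaster concluded that these features would keep the barrier below that of an all-carbon ring. The forecaster pictured a single transition state and no intermediate. The forecaster assumed that the opening would release energy and reasoned that the transition state should therefore not lie late. It reasoned that the twisting ring would need much bond stretching before the new pi bonds took shape, and it judged that the transition state would be central.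

Those are claims, and each one needs a number. First the terms of the count. Unless something else is named, an energy here is an electronic energy at B3LYP-D3(BJ)/def2-SVP in the gas phase, and a barrier is counted from the minimum at the reactant end of the path. Bond orders are Wiberg bond orders in the IAO basis and charges are IAO charges.

Take the ring bond on the way up: how long is S1-C3 there, and how much of its bond order is left? 22% into the stretch of the path in which the bonds change, the electronic energy at B3LYP-D3(BJ)/def2-SVP in the gas phase stands at 10.0 kcal/mol above the minimum at the reactant end of the path; S1-C3 is 2.21 Å long (bond order 0.79).

Where, then, is the crest? The transition state comes at 74% of the stretch of the path in which the bonds change.

And how high is it? The climb comes out as a 19.6 kcal/mol barrier in electronic energy above the minimum at the reactant end of the path at B3LYP-D3(BJ)/def2-SVP in the gas phase. Beside it stands a 28.3 kcal/mol barrier in electronic energy above the minimum at the reactant end of the path at ωB97M-V/def2-TZVP//B3LYP-D3(BJ)/def2-SVP in the gas phase. On the height, the blind forecast of 24.0 kcal/mol for the barrier in electronic energy above the minimum at the reactant end of the path at B3LYP-D3(BJ)/def2-SVP in the gas phase lies 4.4 kcal/mol over the calculated value.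

A height alone says nothing about position along the path. The marker to check is the ring bond that breaks. S1-C3 reaches half of its change at 65% of the stretch of the path in which the bonds change. As to the place of the saddle point, the blind forecast that the transition state would be central does not hold: judged by how far the bond changes have come, the transition state is late. The forecast that the path would run in one stage holds: along the path the bonds change in one stage.

One check remains: what is left of S1-C3 just beyond the crest? 75% into the stretch of the path in which the bonds change, the electronic energy at B3LYP-D3(BJ)/def2-SVP in the gas phase stands at 19.5 kcal/mol above the minimum at the reactant end of the path; S1-C3 is 2.64 Å long (bond order 0.41). The point at 75% of that stretch is not the path's end: its energy stands 27.2 kcal/mol above the minimum at the product end of the path. For the whole step the calculation gives a -7.7 kcal/mol reaction energy in electronic energy between the minima at the two ends of the path at B3LYP-D3(BJ)/def2-SVP in the gas phase.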